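`O=[CH:2][CH2:3][CH:6]1CC1>>C1C[CH2:6]1.O=[C:2]=[CH2:3]`

Of the carbon atoms in the aldehyde group, the methylene group and the cyclopropyl ring, whose charge changes most toward the negative on the way to the transition state?

As drawn, the reactant `O=[CH:2][CH2:3][CH:6]1CC1` is an aldehyde whose methylene group carries a cyclopropyl ring, and the products are the three-membered carbocycle `C1C[CH2:6]1` and the cumulated carbonyl compound `O=[C:2]=[CH2:3]`. Two bonds form, C6-H3 and C3-H2, and three break, C3-H3, C2-H2 and C3-C6. In the calculation the product end of the path is one complex in which the product molecules lie side by side.

The IAO charges on the named atoms, at B3LYP-D3(BJ)/def2-SVP, in e, each at the reactant end of the path, at the transition state and at the product end: H3 0.14, 0.16, 0.13; C3 -0.28, -0.27, -0.53; H2 0.08, 0.13, 0.18; C2 0.27, 0.22, 0.44; C6 -0.11, -0.22, -0.27. C6 is the ring carbon that is attached to the methylene group in the aldehyde and that bears the transferred hydrogen (the former H3) in the cyclic product. On the way to the transition state C6 has become more negative by 0.11 e: the largest such shift among the named atoms.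

Bond by bond, the Wiberg order (IAO basis, at B3LYP-D3(BJ)/def2-SVP) at the reactant end of the path, the transition state, the product end: C6-H3 0.00, 0.75, 0.96; C3-H2 0.00, 0.16, 0.92; C3-H3 0.92, 0.19, 0.00; C2-H2 0.90, 0.70, 0.02; C3-C6 1.01, 0.18, 0.00; C2-C3 1.00, 1.45, 1.76. C3-C6 is the single bond that joins the methylene carbon to the cyclopropyl ring, and C3-H2 links that same carbon to the hydrogen that sits on the carbonyl carbon of the aldehyde. Among the bonds that form or break the one furthest along at the transition state is C3-C6, which breaks, at 82% of its change in bond order; the one least far along is C3-H2, which forms, at 17%. The synchronicity at the transition state is 0.68: it is counted only over the bonds that form or break (C6-H3, C3-H2, C3-H3, C2-H2 and C3-C6), not over those that only change their order, and 1 would mean that all of them have gone through the same share of their change in bond order. For the cleavage of the aldehyde into the ring hydrocarbon and its carbonyl partner, the computed path has a 93.9 kcal/mol barrier in electronic energy above the minimum at the reactant end of the path at ωB97M-V/def2-TZVP//B3LYP-D3(BJ)/def2-SVP in the gas phase.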